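When an alkyne with two different ends meets an azide with two different ends, which end goes to which, and how high is the barrier for each pairing?

Let us take it from the structures. You have `C[Si](C)(C)[N:5]=[N+:6]=[N-:3]` and `CO[C:8]#[CH:4]` on the board. Start with the azide. Read along its chain of three nitrogens: N5 carries the trimethylsilyl group, N6 stands in the middle with the formal positive charge, and N3 sits bare at the end with the formal negative charge. Now the alkyne. C8 carries the methoxy group through its oxygen, and C4 carries the hydrogen. What has to happen? Each end of the nitrogen chain must bond to one carbon of the triple bond, and a five-membered ring closes. Two carbons and two chain ends allow exactly two pairings. Write both down.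

One pairing is the substituted carbon at substituted nitrogen path: `C[Si](C)(C)[N:5]=[N+:6]=[N-:3].CO[C:8]#[CH:4]>>CO[c:8]1[n:5]([Si](C)(C)C)[n:6][n:3][cH:4]1`. Here N5-C8 forms and N3-C4 forms, and the product is `COc1cnnn1[Si](C)(C)C`, with the silyl-bearing nitrogen next to the methoxy-bearing carbon in the ring. The other pairing is the substituted carbon at terminal nitrogen path: `C[Si](C)(C)[N:5]=[N+:6]=[N-:3].CO[C:8]#[CH:4]>>CO[c:8]1[n:3][n:6][n:5]([Si](C)(C)C)[cH:4]1`. Here N5-C4 forms and N3-C8 forms, and the product is `COc1cn([Si](C)(C)C)nn1`, with the silyl-bearing nitrogen next to the ring carbon that carries the hydrogen. Notice what the two paths share: the same two molecules, and at each transition state the reacting atoms form a ring of five atoms. They differ in which carbon meets which end of the azide.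

Fix the terms now: by bond order is meant the Wiberg bond order in the IAO basis, by charge the IAO charge, at B3LYP-D3(BJ)/def2-SVP. Three questions are open. How far have the new bonds come at each transition state? How high is each barrier? And what sets the two transition states apart?

Take the substituted carbon at substituted nitrogen path. Which new bond is the shorter of the two at the saddle point? N5-C8 at the transition state of the substituted carbon at substituted nitrogen path, 2.11 Å, is shorter than N3-C4, 2.24 Å. And how far has each come? N5-C8 and N3-C4 are about equally far along at the transition state of the substituted carbon at substituted nitrogen path.

Now ask the same of the substituted carbon at terminal nitrogen path. Which new bond is the shorter here? N5-C4 at the transition state of the substituted carbon at terminal nitrogen path, 2.16 Å, is shorter than N3-C8, 2.26 Å. And how far has each come? at the transition state of the substituted carbon at terminal nitrogen path, N5-C4 and N3-C8 are about equally far along. Where do these saddle points stand on the way from the starting molecules to the ring? The transition state is early in both paths.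

Next come the energies, and the terms for them: the level is ωB97M-V/def2-TZVP//B3LYP-D3(BJ)/def2-SVP in the gas phase and the energies are given in electronic energy, unless something else is named; a barrier is counted from the separated molecules. Both paths start from the same two molecules, which gives you one zero for the pair. How high does each barrier stand? From the substituted carbon at substituted nitrogen path to the substituted carbon at terminal nitrogen path the barrier in electronic energy above the separated molecules at ωB97M-V/def2-TZVP//B3LYP-D3(BJ)/def2-SVP in the gas phase goes up by 3.7 kcal/mol, from 20.3 kcal/mol to 24.0 kcal/mol. What does that say about the fork? The substituted carbon at substituted nitrogen path is favoured over the substituted carbon at terminal nitrogen path, of the paths computed. A second pair of barriers belongs here: the barrier in electronic energy above the separated molecules at B3LYP-D3(BJ)/def2-SVP in the gas phase on the substituted carbon at terminal nitrogen path, 17.6 kcal/mol, is higher than that on the substituted carbon at substituted nitrogen path, 15.0 kcal/mol. And the products, counted against the starting molecules? The reaction energy in electronic energy between the separate, relaxed molecules of the two sides at ωB97M-V/def2-TZVP//B3LYP-D3(BJ)/def2-SVP in the gas phase on the substituted carbon at substituted nitrogen path, -74.8 kcal/mol, and that on the substituted carbon at terminal nitrogen path, -75.2 kcal/mol, are about the same.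

That leaves the third question, and you look for it on the atoms of the saddle points. Begin with N5, the nitrogen that carries silicon: the charge on N5 at the transition state of the substituted carbon at substituted nitrogen path, -0.43 e, and that at the transition state of the substituted carbon at terminal nitrogen path, -0.42 e, are about the same. Turn to the alkyne. For C8, compare 0.16 e on C8 at the transition state of the substituted carbon at substituted nitrogen path with 0.11 e on C8 at the transition state of the substituted carbon at terminal nitrogen path. For C4, compare -0.34 e on C4 at the transition state of the substituted carbon at substituted nitrogen path with -0.28 e on C4 at the transition state of the substituted carbon at terminal nitrogen path. Now N3, the bare end of the azide: the charge on N3 at the transition state of the substituted carbon at substituted nitrogen path, -0.17 e, is more positive than that at the transition state of the substituted carbon at terminal nitrogen path, -0.22 e. Does the charge on N3 at the transition state go along with the barrier in this pair?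

In this pair the lower barrier in electronic energy above the separated molecules at ωB97M-V/def2-TZVP//B3LYP-D3(BJ)/def2-SVP in the gas phase goes with the less negative charge on N3 at the transition state.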